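Look at what the forecaster had on the desk. It could see the two structures, the bonds that change, the level and the medium. It could see no number from the calculation: no energy, no length, no bond order. Here is the step it was handed: `[CH:8]#[N+:4][CH2-:1].COC(OC)/[CH:2]=[CH:7]\C>>COC(OC)[C@@H:2]1[CH2:1][N:4]=[CH:8][C@@H:7]1C`. As drawn, from left to right, this step is a 1,3-dipolar cycloaddition of a nitrile ylide to an alkene. Partner A is `[CH:8]#[N+:4][CH2-:1]`, which bears C1, N4 and C8, and partner B is `C/[CH:7]=[CH:2]\C(OC)OC`, which bears C2 and C7.

Read the drawing with me. C1 is the methylene end of partner A, C8 is its other end, and N4 stands between them. C1 bears the formal negative charge and N4 the formal positive one. In partner B, C2 and C7 are the two carbons of the double bond. C2 carries a carbon with two methoxy groups, and C7 carries a methyl group. Two bonds form, C8-C7 and C1-C2. The product holds a five-membered ring.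

So how high should the barrier be? The forecaster reasoned that partner A would push electrons into partner B. The forecaster argued that this kind of dipole would add readily even to a weakly polarised alkene. The forecaster judged that the two cis substituents would add some cost at the transition state. It concluded that the barrier would stand somewhat above that of an unsubstituted alkene.

And the two new bonds? The forecaster thought, probably mistakenly, that C1 would be the nucleophilic end of the dipole; in a simple nitrile ylide that end is usually the nitrile carbon, here C8. It reasoned that C1 would attack C2 as the more electrophilic alkene carbon, a ranking that is probably also mistaken, since the substituents point rather to C7. On the forecaster's premises, C1-C2 should then be the shorter forming bond at the transition state, with C8-C7 the longer one. What should that transition state look like? The forecaster expected a strongly exothermic, easy step to reach it early, while the structure would still look largely like the separated molecules.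

Now to the calculation. For the energies, here the level is ωB97M-V/def2-TZVP//B3LYP-D3(BJ)/def2-SVP in the gas phase, energies are told in electronic energy and a barrier is measured from the separated molecules, save where something else is named. What does it cost to bend the two partners into shape? The electronic distortion energy of partner A at B3LYP-D3(BJ)/def2-SVP in the gas phase, 10.7 kcal/mol, is larger than that of partner B, 7.4 kcal/mol. The contact between them brings an electronic interaction energy of -12.8 kcal/mol between the two distorted partners at the transition state at B3LYP-D3(BJ)/def2-SVP in the gas phase. How high is the climb, then? On the geometries optimised at B3LYP-D3(BJ)/def2-SVP, the saddle point's and those of the minima on both sides, the barrier in electronic energy above the separated molecules in the gas phase comes to 5.3 kcal/mol at B3LYP-D3(BJ)/def2-SVP, 7.4 kcal/mol at B3LYP-D3(BJ)/def2-TZVP, 8.3 kcal/mol at ωB97X-D/6-311+G(d,p), 9.5 kcal/mol at ωB97X-D/def2-TZVP and 8.0 kcal/mol at ωB97M-V/def2-TZVP. The blind forecast of 9.0 kcal/mol for the barrier in electronic energy above the separated molecules at ωB97M-V/def2-TZVP//B3LYP-D3(BJ)/def2-SVP in the gas phase proved 1.0 kcal/mol too high, which counts as a hit.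

Next, the saddle point. It carries a single imaginary frequency of 388i cm-1. Along the path the bonds change in one stage. Along the path C1-C2 and C8-C7 change together.

Take the lengths now. The optimised structure has C8-C7 at 2.42 Å at the transition state. The forecast of 2.55 Å for C8-C7 proved 0.13 Å too long, which counts as a hit. At the other new bond, you find C1-C2 at 2.47 Å. The forecast of 2.25 Å for C1-C2 proved 0.22 Å too short. For scale, the finished ring has C8-C7 at 1.52 Å at the product end of the path and C1-C2 at 1.55 Å.

How far along is the transition state? By bond order is meant the Wiberg bond order in the IAO basis, by charge the IAO charge, at B3LYP-D3(BJ)/def2-SVP. Its structure carries a C8-C7 bond order of 0.25 at the transition state and a C1-C2 bond order of 0.23. Beside them you find a C7-C2 bond order of 1.65 and an N4-C1 bond order of 1.47. C8-C7 has covered 25% of the way to its product bond order, and C1-C2 has covered 24% of the way to its product bond order. On average the two forming bonds stand at 24% of their change in bond order. The blind forecast that the transition state would be early holds: the transition state is early.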